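Notes to self on the amino shift in `Nc1c[nH]c(O)c1`. What the forecaster could see: the two drawn structures, the list of bonds that change, the method and the medium, and the questions asked. What it could see nothing of: any energy, any length, any bond order from the calculation itself.

The labelled reaction is `Oc1[nH][cH:5][c:8]([NH2:6])[cH:4]1>>O[C+]1N[C@H:5]([NH2:6])[C-:8]=[CH:4]1`. Reading the drawing only: the amino nitrogen N6 sits on ring carbon C8. N6-C8 breaks. N6-C5 forms. C5 keeps its hydrogen and ends up with four single bonds. The product `[NH2:6][C@@H:5]1[C-:8]=[CH:4][C+](O)N1` is drawn with a formal negative charge on C8 and a formal positive charge on the carbon that bears the hydroxyl group. The reacting atoms N6, C8 and C5 make a ring of three atoms at the transition state.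

Now the forecast. The forecaster pictured a bridged arrangement in which N6 would be partly bonded to both carbons. It reasoned that reaching this arrangement would cost the stabilization of the conjugated ring and would force C5 to pyramidalize while it still carries its hydrogen. The forecaster thought that the hydroxyl group and the ring nitrogen could help the forming cationic centre only toward the end of the path. It reasoned that the lone pair on N6 would repel the negative charge building up on C8. On all this the forecaster expected a very costly climb. The forecaster judged the product to lie high above the reactant, so it expected a transition state that looks like the product. It expected the new bond to be substantially made and the old bond to be stretched but still there. The two distances should then be close to one another, with the old bond expected to be the shorter.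

Then the calculation, geometry first. The saddle point has 1.72 Å for N6-C5 and 1.55 Å for N6-C8 at the transition state. For reference, the calculation gives N6-C8 at 1.40 Å at the reactant end of the path, and N6-C5 at 1.45 Å at the product end of the path. A word on terms: by bond order is meant the Wiberg bond order in the IAO basis, by charge the IAO charge, at B3LYP-D3(BJ)/def2-SVP. The calculation gives an N6-C5 bond order of 0.59 at the transition state and an N6-C8 bond order of 0.84. In terms of progress, N6-C5 has made 54% of its change in bond order, and N6-C8 has made 25% of its change in bond order. On the sequence, along the path N6-C5 changes before N6-C8. On the form of the path, the path runs in two stages through a single transition state, with no minimum between them.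

The charges are worth keeping too. At the start the calculation gives a charge of 0.08 e on C8 at the reactant end of the path and a charge of -0.20 e on C5. At the saddle point it gives a charge of -0.31 e on C8 at the transition state and a charge of 0.10 e on C5.

Energies next, with the convention stated one time: unless something else is named, an energy here is an electronic energy at ωB97M-V/def2-TZVP on geometries from B3LYP-D3(BJ)/def2-SVP in the gas phase, and a barrier is counted from the minimum at the reactant end of the path. The calculation gives a barrier of 80.3 kcal/mol in electronic energy above the minimum at the reactant end of the path at ωB97M-V/def2-TZVP//B3LYP-D3(BJ)/def2-SVP in the gas phase. For the whole step it gives a reaction energy of 50.2 kcal/mol in electronic energy between the minima at the two ends of the path at ωB97M-V/def2-TZVP//B3LYP-D3(BJ)/def2-SVP in the gas phase.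

Verdicts, guess by guess. On the height of the climb: the blind forecast of 88.0 kcal/mol for the barrier in electronic energy above the minimum at the reactant end of the path at ωB97M-V/def2-TZVP//B3LYP-D3(BJ)/def2-SVP in the gas phase came out 7.7 kcal/mol too high. On where the saddle point sits along the path: the blind forecast that the transition state would be late does not hold: the transition state is early. On the new bond: the blind forecast of 1.95 Å for N6-C5 at the transition state came out 0.23 Å too long. On the old bond: the forecast of 1.80 Å for N6-C8 came out 0.25 Å too long.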